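Student: What happens when these two molecules meet, and how high is the climb: `CC[N+:5](=[CH2:3])[O-:7].O=S(=O)(c1ccc(Cl)cc1)[C:8]#[N:6]>>CC[N:5]1[CH2:3][N:6]=[C:8](S(=O)(=O)c2ccc(Cl)cc2)[O:7]1`?

Tutor: Let us begin with the frontier orbitals. Partner A is `[CH2:3]=[N+:5]([O-:7])CC`, which bears C3, N5 and O7, and partner B is `[N:6]#[C:8]S(=O)(=O)c1ccc(Cl)cc1`, which bears N6 and C8. On one side stand the HOMO of partner A at -6.1 eV at B3LYP-D3(BJ)/def2-SVP and the LUMO of partner A at -0.7 eV at B3LYP-D3(BJ)/def2-SVP. Across from them stand the HOMO of partner B at -7.9 eV at B3LYP-D3(BJ)/def2-SVP and the LUMO of partner B at -2.4 eV at B3LYP-D3(BJ)/def2-SVP. Which filled orbital lies closer to an empty orbital on the other molecule? The gap from the HOMO of partner B to the LUMO of partner A at B3LYP-D3(BJ)/def2-SVP, 7.2 eV, is larger than the gap from the HOMO of partner A to the LUMO of partner B at B3LYP-D3(BJ)/def2-SVP, 3.7 eV.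

Now the drawing itself. As drawn, from left to right, this step is a 1,3-dipolar cycloaddition of a nitrone to a cyano group.

In partner A, C3 is a methylene carbon double-bonded to N5, and N5 also carries an ethyl group and O7. As drawn, N5 has the formal positive charge and O7 the formal negative one. In partner B, C8 is triple-bonded to N6 and carries a sulfonyl group, which in turn bears a chlorophenyl ring. Two bonds form, C3-N6 and O7-C8, and they close a ring of five atoms: N5, C3, N6, C8 and O7. C3-N5 drops to a single bond, and N6-C8 is drawn double in the product.

That leaves several open questions. How long are the new bonds at the saddle point, how far has each come, and what does it cost to bend each partner into shape?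

The saddle point, with a single imaginary frequency of 417i cm-1, shows lengths of 2.15 Å for C3-N6 and 1.76 Å for O7-C8 at the transition state. Set beside these stand a C3-N6 distance of 1.47 Å at the product end of the path and an O7-C8 distance of 1.35 Å.

How far has each bond come? Here, bond orders are Wiberg bond orders in the IAO basis, at B3LYP-D3(BJ)/def2-SVP. The calculation finds a C3-N6 bond order of 0.34 at the transition state and an O7-C8 bond order of 0.51. The bonds already present show a C3-N5 bond order of 1.45, an N6-C8 bond order of 2.40 and an N5-O7 bond order of 1.10. C3-N6 stands at 33% of its change in bond order, and O7-C8 stands at 45% of its change in bond order.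

Where between reactants and product does this structure lie? On average the two forming bonds stand at 39% of their change in bond order, and the transition state is early. As for the shape of the path, the path has a single stage.

Next come the energies, and here the level is B3LYP-D3(BJ)/def2-TZVP//B3LYP-D3(BJ)/def2-SVP in the gas phase, energies are told in free energy (low modes after Grimme, 1 M) and a barrier is measured from the separated molecules, save where something else is named. What does the bending cost each partner? The electronic distortion energy of partner B at B3LYP-D3(BJ)/def2-SVP in the gas phase, 9.3 kcal/mol, is smaller than that of partner A, 17.7 kcal/mol. Against that cost stands an electronic interaction energy of -28.6 kcal/mol between the two distorted partners at the transition state at B3LYP-D3(BJ)/def2-SVP in the gas phase.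

How high is the climb, then? The computed path has a 19.5 kcal/mol barrier above the separated molecules, in free energy (low modes after Grimme, 1 M) at B3LYP-D3(BJ)/def2-TZVP//B3LYP-D3(BJ)/def2-SVP in the gas phase.

And where does the step end? It closes with a -9.3 kcal/mol reaction energy between the separate, relaxed molecules of the two sides, in free energy (low modes after Grimme, 1 M) at B3LYP-D3(BJ)/def2-TZVP//B3LYP-D3(BJ)/def2-SVP in the gas phase.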